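`C[CH:7](C)[N@@H+:5](C(N)=O)[O-:2]`

The forecaster thought first of a shift of one carbon between two neighbours. It pictured C7 as a bridge over the nitrogen-oxygen bond, so that the three reacting atoms would close a small ring at the transition state.

What do the drawn structures show? The reactant is `C[CH:7](C)[N@@H+:5](C(N)=O)[O-:2]`. Here N5 carries a formal positive charge, a hydrogen, the isopropyl carbon C7, the carbamoyl group and O2, which carries the formal negative charge. The product is `C[CH:7](C)[O:2][NH:5]C(N)=O`, drawn with no formal charges. C7-N5 breaks and C7-O2 forms. N5 and O2 are bonded to each other on both sides, so C7, N5 and O2 make up a ring of three atoms at the saddle point.

How high would the barrier be? The forecaster reasoned that C7, with its two methyl groups, could carry a good share of positive charge at the transition state. It thought that the carbamoyl group would draw electron density from N5 and so would make the nitrogen a reasonable partner to leave. The forecaster argued that the oxygen would be a strong nucleophile and that the loss of the charge separation would make the step strongly downhill. Against this, it judged that an alkyl shift over a nitrogen-oxygen bond would be geometrically awkward and electronically disfavoured. The forecaster concluded that these helping features should bring the barrier down from what such a shift would otherwise cost.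

What would the geometry be? The forecaster expected the bridging carbon to sit roughly symmetrically above the nitrogen-oxygen bond. It reasoned that, with a strongly downhill step, the breaking bond should be somewhat shorter than the forming one. The forecaster judged that the transition state would be central.

What does the saddle point look like? The calculation gives 2.05 Å for C7-N5 and 2.13 Å for C7-O2 at the transition state. A word on terms: by bond order is meant the Wiberg bond order in the IAO basis, by charge the IAO charge, at B3LYP-D3(BJ)/def2-SVP on the data set's geometries. On these terms the calculation gives a C7-N5 bond order of 0.31 at the transition state and a C7-O2 bond order of 0.29. On how far each has come: C7-N5 has made 66% of its change in bond order, and C7-O2 has made 27% of its change in bond order. On the two side by side: at the transition state, C7-N5 is further along than C7-O2. On their mean: the two forming and breaking bonds have made 46% of their change in bond order on average at the transition state.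

Where does the charge sit among the three ring atoms? The calculation puts a charge of 0.18 e on C7, a charge of -0.14 e on N5 and a charge of -0.60 e on O2.

Now the energies, and their convention comes with them: what follows is electronic energy at B3LYP-D3/TZVP in the gas phase wherever nothing else is named, with each barrier counted from the reactant as the data set optimised it on its own. The RGD1 data set gives the energies, at B3LYP-D3/TZVP; ours, on the set's geometries, are the bond orders and charges, at B3LYP-D3(BJ)/def2-SVP; the set assigned the saddle point to this reaction with a trained classifier, and it reports no path followed from it at a DFT level. The data set lists this step in the opposite direction: the side told here as the reactant is the one that it lists as the product, and the barrier told here is counted from the data set's own energies of the saddle point and of that side.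

How high is the barrier? The calculation gives a barrier of 65.6 kcal/mol in electronic energy at B3LYP-D3/TZVP in the gas phase (above the reactant as the data set optimised it on its own).

What separates the two sides? The calculation gives a reaction energy in electronic energy at B3LYP-D3/TZVP in the gas phase (between the molecules of the two sides, each as the data set optimised it on its own) that comes to -15.9 kcal/mol.

And the way back? For the back reaction the calculation gives an 81.6 kcal/mol reverse barrier in electronic energy at B3LYP-D3/TZVP in the gas phase (above the product as the data set optimised it on its own).

What became of each item of the forecast? On the breaking bond: the blind forecast of 1.93 Å for C7-N5 at the transition state was 0.12 Å too short, which counts as a hit.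

On the forming bond: the forecast of 2.08 Å for C7-O2 was 0.05 Å too short, which counts as a hit.

On the look of the transition state: the blind forecast that the transition state would be central holds: the transition state is central.

On the barrier: the blind forecast of 33.0 kcal/mol for the barrier in electronic energy at B3LYP-D3/TZVP in the gas phase (above the reactant as the data set optimised it on its own) was 32.6 kcal/mol too low.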